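A: Take the step as drawn: `CN1CCN(CCCOc2ccc3c(c2)oc(=O)c([N+](=O)[O-])[c:8]3[O-:5])CC1.C[CH2:3][Br:4]>>CN1CCN(CCCOc2ccc3c(c2)oc(=O)c([N+](=O)[O-])[c:8]3[O:5][CH2:3]C)CC1.[Br-:4]` The calculation used OrbMol v2, a neural network potential.

B: What sits on the reacting atoms?

A: In the substrate, O5 bears the formal negative charge and is bonded to C8, a ring carbon. The neighbouring ring carbon carries the nitro group and is bonded to the ring carbonyl carbon. In the bromoethane, C3 is a methylene carbon bonded to a methyl group and to Br4.

B: And the rest of the substrate?

A: An ether chain on the benzene ring ends in a six-membered ring with two nitrogens. Those nitrogens keep their bonds on both sides of the arrow.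

B: Which bonds change as drawn?

A: O5-C3 forms and C3-Br4 breaks, and the negative charge ends up on the bromide.

The reaction is a displacement of halide from an alkyl halide by an aryloxide.

B: How high is the barrier, and is there one number for it, or several?

A: For the energies here, barriers start at the separated molecules and are given as gas-phase electronic energy, where nothing else is named. The step has a 15.4 kcal/mol barrier in electronic energy. Only one starting conformer was followed.

B: What happens when we move to free energy?

A: In the calculation, free energy (Grimme, 1 atm) in place of electronic energy raises the barrier by 13.0 kcal/mol. The step then has a 28.4 kcal/mol barrier in free energy (Grimme, 1 atm).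

B: What does that treatment of low modes do?

A: It places the entropy of each vibration between that of a harmonic oscillator and that of a free rotor, nearer the rotor the softer the vibration, and it keeps zero-point energy and enthalpy harmonic.

B: And with the other standard state?

A: The same saddle point has a 26.5 kcal/mol barrier in free energy (Grimme, 1 M). For this standard state, free energy (Grimme, 1 M) in place of electronic energy raises the barrier by 11.1 kcal/mol. The potential learned from ωB97M-V/def2-TZVPD.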